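Which frontier orbitals face each other in `CC[N+:5](=[CH2:2])[O-:9].CC[C:3](C)=[S:6]>>CC[N:5]1[CH2:2][S:6][C@:3](C)(CC)[O:9]1`? Partner A is `[CH2:2]=[N+:5]([O-:9])CC`, which bears C2, N5 and O9, and partner B is `CC[C:3](C)=[S:6]`, which bears C3 and S6. The calculation places the HOMO of partner A at -6.0 eV at B3LYP-D3(BJ)/def2-SVP and the LUMO of partner A at -0.6 eV at B3LYP-D3(BJ)/def2-SVP. On the other side stand the HOMO of partner B at -5.8 eV at B3LYP-D3(BJ)/def2-SVP and the LUMO of partner B at -1.9 eV at B3LYP-D3(BJ)/def2-SVP. Which pairing of an occupied with an empty orbital has the narrower gap? The gap from the HOMO of partner B to the LUMO of partner A at B3LYP-D3(BJ)/def2-SVP, 5.2 eV, is larger than the gap from the HOMO of partner A to the LUMO of partner B at B3LYP-D3(BJ)/def2-SVP, 4.2 eV.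

The step drawn here, read from left to right, is a 1,3-dipolar cycloaddition of a nitrone to a thiocarbonyl group. Now the drawing. C2-S6 and O9-C3 are the two bonds that must form, and they close a ring of five atoms: N5, C2, S6, C3 and O9. C2-N5 and S6-C3 each drop to a single bond. C2 is a methylene end, N5 carries an ethyl group, and C3 carries a methyl and an ethyl group. The formal charges on N5 and O9 are gone in the product. What has to be known next? How long are the new bonds at the saddle point, how far has each come, and does one run ahead of the other?

The optimised saddle point, with a single imaginary frequency of 223i cm-1, has lengths of 2.55 Å for C2-S6 and 2.08 Å for O9-C3 at the transition state. At the other end of the path stand C2-S6 measuring 1.86 Å at the product end of the path and O9-C3 measuring 1.46 Å. Lengths alone leave the progress of each bond open, so a second gauge is needed. Charges are IAO charges and bond orders are Wiberg bond orders in the IAO basis, at B3LYP-D3(BJ)/def2-SVP. The new bonds appear as C2-S6 with a bond order of 0.30 at the transition state and O9-C3 with a bond order of 0.34. Among the bonds already present, the same point has C2-N5 with a bond order of 1.48, S6-C3 with a bond order of 1.48 and N5-O9 with a bond order of 1.19. Which of the two new bonds has come further? O9-C3 and C2-S6 are about equally far along at the transition state, with a synchronicity of 0.93 at the transition state. And where between the two ends of the path does this point lie? The transition state is early, and the two forming bonds have made 33% of their change in bond order on average at the transition state.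

Which way does charge move between the two molecules on the way there? Partner A has given up 0.11 e of charge at the transition state, and partner B has taken up 0.11 e of charge at the transition state.

That leaves the height of the saddle point. Energies are given in electronic energy at ωB97M-V/def2-TZVP//B3LYP-D3(BJ)/def2-SVP in the gas phase and a barrier is counted from the separated molecules, unless something else is named. The calculation gives a -1.8 kcal/mol barrier above the separated molecules, in electronic energy at ωB97M-V/def2-TZVP//B3LYP-D3(BJ)/def2-SVP in the gas phase. The same saddle point has a 4.8 kcal/mol barrier above the complex of the two partners, in electronic energy at ωB97M-V/def2-TZVP//B3LYP-D3(BJ)/def2-SVP in the gas phase. The separated molecules first bind to a complex that lies 6.6 kcal/mol below them; the saddle point lies above that complex and below the separated molecules: hence the minus sign. And where does the step end? The ring product `CCN1CS[C@](C)(CC)O1` comes with a -32.3 kcal/mol reaction energy between the separate, relaxed molecules of the two sides, in electronic energy at ωB97M-V/def2-TZVP//B3LYP-D3(BJ)/def2-SVP in the gas phase.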